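`CC(C)(C)[C:5]([CH:8]=[CH2:2])=[CH2:7].N#C[C:9]#[CH:4]>>CC(C)(C)[C:5]1=[CH:8][CH2:2][CH:4]=[C:9](C#N)[CH2:7]1`

`c1ccc([C:5]([CH:8]=[CH2:2])=[CH2:7])cc1.N#C[C:9]#[CH:4]>>N#C[C:9]1=[CH:4][CH2:2][CH:8]=[C:5](c2ccccc2)[CH2:7]1`

Read from left to right, both reactions drawn here are of one class: each is a Diels-Alder reaction with an alkyne as the dienophile.

One group is exchanged between the two structures: the tert-butyl member carries a tert-butyl group on C5, and the phenyl member carries a phenyl group on that atom. In each member the diene is a four-carbon chain running C7, C5, C8, C2, with double bonds at C5-C7 and C2-C8. The partner in both is the same alkyne, whose C4 bears a hydrogen and whose C9 bears a cyano group. The account of the bonds is common to the tert-butyl member and the phenyl member. Two bonds form, C2-C4 and C7-C9, each joining a methylene end of the diene to an alkyne carbon. C2-C8 drops to a single bond, and so does C5-C7. C8-C5 rises to a double bond, while C4-C9 drops to a double bond. The exchanged group sits on an inner atom of the diene: C5 forms no new bond to the alkyne, and it stands next to C7, which does. Each product is a six-membered carbon ring, with atoms in the order C5, C8, C2, C4, C9, C7 and double bonds at C5-C8 and C4-C9. C2 and C7 are its methylene positions, and C7 lies between the carbons bearing the exchanged group and the cyano group.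

No structure is optimised anew for the other kind of energy: geometries and harmonic frequencies are those of B3LYP-D3(BJ)/def2-SVP; two barriers that lie 1.0 kcal/mol or less apart count as too close to call; for either member a barrier is the height above the separated molecules; every barrier below is computed at B3LYP-D3(BJ)/def2-SVP in the gas phase; for the free energies every molecule counts as an ideal gas at 1 atm and 298.15 K; from two separated molecules a barrier in free energy also counts the free motion that is lost when the two move as one at the saddle point, which the electronic energy leaves out.

The tert-butyl member comes to a barrier of 9.6 kcal/mol in electronic energy, the phenyl member to one of 12.2 kcal/mol; between the two lies a gap of 2.6 kcal/mol, the tert-butyl member being the lower.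

The barriers in free energy are 21.9 kcal/mol for the tert-butyl member and 24.2 kcal/mol for the phenyl member: the tert-butyl member has the lower barrier, by 2.3 kcal/mol.

The change from electronic energy to free energy moves the tert-butyl member's barrier by +12.3 kcal/mol and the phenyl member's by +12.0 kcal/mol; with its sign, as the phenyl member's barrier less the tert-butyl member's, the gap reads +2.6 kcal/mol and then +2.3 kcal/mol: a move of 0.3 kcal/mol.

Over 97 counted pairs, made of 133 reactions of this class, a single barrier moves by a median of 12.4 kcal/mol, the gap of a pair by a median of 0.3 kcal/mol, signs left aside; eight of ten gaps stay within 0.7 kcal/mol; among the 62 pairs with a called gap in electronic energy the order is the same in free energy for 57, the other way round for none and too close to call for 5; this pair is one of those counted.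

Where a further pair of the class comes in, the gap in electronic energy stands for the gap in free energy, give or take 0.7 kcal/mol in eight cases of ten; a single barrier is another matter: its median move, 12.4 kcal/mol, is at least twice the gap's, 0.3 kcal/mol; the 0.7 kcal/mol comes from the spread of the gaps' moves and says nothing of the error of the harmonic treatment.

For this pair the gap's move is 0.3 kcal/mol: within the 0.7 kcal/mol that covers eight cases of ten; and the order stands: the lower barrier is the tert-butyl member's in electronic energy and in free energy.

How often such an estimate holds was counted on some computed cases of the class; for further cases it may hold less often.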